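`CC(C)(C)[C:7]([CH:4]=[CH2:5])=[CH2:6].FC[CH:1]=[O:9]`

Let us start with what the drawing gives us. The internal diene carbon C7 carries a tert-butyl group and stands next to the methylene end C6, while C4 carries one hydrogen and is joined to the methylene end C5. On the partner, C1 is the aldehyde carbon and bears a fluoromethyl group, and O9 is the carbonyl oxygen. We write the whole step out: `CC(C)(C)[C:7]([CH:4]=[CH2:5])=[CH2:6].FC[CH:1]=[O:9]>>CC(C)(C)[C:7]1=[CH:4][CH2:5][C@@H:1](CF)[O:9][CH2:6]1`.

The step drawn here, read from left to right, is a hetero-Diels-Alder reaction of a diene with a heterodienophile.

Two bonds form, C5-C1 and C6-O9, and the product is a six-membered ring holding O9. C1-O9, C4-C5 and C6-C7 drop to single bonds, and C4-C7 rises to a double bond.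

How high is the climb? The forecaster reasoned that the strong carbon-oxygen double bond would make the carbonyl group a poorer partner than an alkene. The fluoromethyl group should help a little, and the tert-butyl group should help slightly too. The forecaster expected a barrier somewhat above that of an all-carbon partner, since no acid catalyst or polar medium would be there to help. As for the whole step, the forecaster reasoned that it should be clearly downhill. It expected less gain than with an all-carbon partner, because the carbonyl pi bond given up would be strong.

We agree on one convention: unless the sentence names something else, read every energy as electronic energy at ωB97M-V/def2-TZVP on geometries from B3LYP-D3(BJ)/def2-SVP in the gas phase and every barrier as measured from the separated molecules. The saddle point comes out with a 20.5 kcal/mol barrier above the separated molecules, in electronic energy at ωB97M-V/def2-TZVP//B3LYP-D3(BJ)/def2-SVP in the gas phase. The blind forecast of 27.0 kcal/mol for the barrier in electronic energy above the separated molecules at ωB97M-V/def2-TZVP//B3LYP-D3(BJ)/def2-SVP in the gas phase was 6.5 kcal/mol too high.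

Now the kind of energy, one term at a time. With zero-point energy in the count, we have a 23.2 kcal/mol barrier above the separated molecules, in electronic energy with zero-point energy at ωB97M-V/def2-TZVP//B3LYP-D3(BJ)/def2-SVP in the gas phase. The enthalpy of activation is the difference in enthalpy between the saddle point and its starting molecules, that is, electronic energy plus zero-point energy, thermal energy and the pressure-volume term. On the board, enthalpy stands as a 22.0 kcal/mol barrier above the separated molecules, in enthalpy at ωB97M-V/def2-TZVP//B3LYP-D3(BJ)/def2-SVP in the gas phase. Free energy in the harmonic treatment brings us to a 36.5 kcal/mol barrier above the separated molecules, in free energy (harmonic, 1 atm) at ωB97M-V/def2-TZVP//B3LYP-D3(BJ)/def2-SVP in the gas phase. Treating the low modes after Grimme, we write a 37.0 kcal/mol barrier above the separated molecules, in free energy (low modes after Grimme, 1 atm) at ωB97M-V/def2-TZVP//B3LYP-D3(BJ)/def2-SVP in the gas phase. Then comes the standard state, where we find a 34.6 kcal/mol barrier above the separated molecules, in free energy (harmonic, 1 M) at ωB97M-V/def2-TZVP//B3LYP-D3(BJ)/def2-SVP in the gas phase. Both changes at once leave us with a 35.1 kcal/mol barrier above the separated molecules, in free energy (low modes after Grimme, 1 M) at ωB97M-V/def2-TZVP//B3LYP-D3(BJ)/def2-SVP in the gas phase.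

Now the level of theory. Level after level on the same structures (the saddle point and the minima on both sides, from B3LYP-D3(BJ)/def2-SVP), the barrier in electronic energy above the separated molecules in the gas phase reads 13.2 kcal/mol at B3LYP-D3(BJ)/def2-SVP, 14.9 kcal/mol at PBE0-D3(BJ)/def2-TZVP, 21.3 kcal/mol at ωB97X-D/def2-TZVP and 20.5 kcal/mol at ωB97M-V/def2-TZVP. Taking the functionals one at a time, with B3LYP-D3(BJ)/def2-SVP as the reference, PBE0-D3(BJ)/def2-TZVP//B3LYP-D3(BJ)/def2-SVP gives a barrier, counted from the separated molecules, that is 1.7 kcal/mol higher, in electronic energy in the gas phase. Next, with B3LYP-D3(BJ)/def2-SVP as the reference, ωB97X-D/def2-TZVP//B3LYP-D3(BJ)/def2-SVP gives a barrier, counted from the separated molecules, that is 8.1 kcal/mol higher, in electronic energy in the gas phase.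

Last we turn to continuum solvent. The barrier, counted from the separated molecules, moves by 0.6 kcal/mol on the way from the gas phase into a conductor-like polarizable continuum model of toluene, at B3LYP-D3(BJ)/def2-SVP, in electronic energy: the two values count as about the same. Next on the board, the barrier, counted from the separated molecules, moves by 0.5 kcal/mol on the way from the gas phase into the SMD (solvation model based on density) continuum model of toluene, at B3LYP-D3(BJ)/def2-SVP, in electronic energy: the two values count as about the same. And finally, the barrier, counted from the separated molecules, moves by 0.8 kcal/mol on the way from the gas phase into the SMD (solvation model based on density) continuum model of acetonitrile, at B3LYP-D3(BJ)/def2-SVP, in electronic energy: the two values count as about the same.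

Where does the step lead? The path ends with a reaction energy of -24.3 kcal/mol between the minima at the two ends of the path, in electronic energy at ωB97M-V/def2-TZVP//B3LYP-D3(BJ)/def2-SVP in the gas phase. We also note a reaction energy of -23.4 kcal/mol between the minima at the two ends of the path, in electronic energy at B3LYP-D3(BJ)/def2-SVP in the gas phase. We finish on a reaction energy of -32.7 kcal/mol between the separate, relaxed molecules of the two sides, in electronic energy at ωB97M-V/def2-TZVP//B3LYP-D3(BJ)/def2-SVP in the gas phase. The blind forecast of -21.0 kcal/mol for the reaction energy in electronic energy between the separate, relaxed molecules of the two sides at ωB97M-V/def2-TZVP//B3LYP-D3(BJ)/def2-SVP in the gas phase was 11.7 kcal/mol too high.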